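The molecule contains an isoxazole ring, a benzene ring and a pyridine ring; the isoxazole ring stands in the middle, joined to the benzene ring by a direct single bond and to the pyridine ring through a ketone carbon: `[c:2]1([Cl:9])[c:7]([c:5](ccc1)[Cl:4])-[c:6]1[c:3]([C:8](c2ccccn2)=O)co[n:1]1`. Going round the isoxazole ring one meets C3, a carbon with hydrogen, the ring oxygen, N1 and C6. The benzene ring runs from C7 through C2 and on through unlabelled carbons to C5, and Cl9 and Cl4 are its chlorine atoms. C8 is the ketone carbon, and its other ring partner is the pyridine carbon beside that ring's nitrogen. The moving part is C6-C7, the direct bond between the isoxazole and benzene rings. What happens here is a biaryl-type turn through the plane. Next to the axis, C3 bears an acyl carbon, N1 is bare, C5 bears a chlorine and C2 bears a chlorine. Geometries and energies are those of OrbMol v2, which is a neural network potential. The drawing leaves several matters open. Which flank of one ring passes which flank of the other? How far from edge-on do the rings start, and how far do they come toward a common plane? Which contacts become tightest on the way? Do the bonds and angles at the axis give way? Does the ketone group hold still while the benzene ring goes by? How much energy does the passage need, and does the end lie level with the start? The shape answers first. At the transition state C3 faces C2 and N1 faces C5. The twist of one ring against the other is about 90° before the turn, 9° at the saddle and about 65° after the turn. The torsion angle C3-C6-C7-C5 is 171° in the transition structure. Where C3 passes C2, the nearest approach is C8···Cl9 at 2.77 Å, and at the transition state, where N1 meets C5, N1···Cl4 is down to 2.75 Å. The angle C6-C7-C2 is 121° before the turn, 124° in the transition state and 121° after the turn. C6-C7 stands at 1.50 Å at the transition state, against 1.48 Å before the turn and 1.48 Å after the turn. The potential approximates ωB97M-V in def2-TZVPD. C8-C3 turns as well on the way. The zero is the first minimum, in gas-phase electronic energy. The path carries a 20.8 kcal/mol barrier. The path began from one starting conformer. The end lies at 0.5 kcal/mol against the start, which counts as level. One ring is symmetric about the axis in the drawing, so a turn in the opposite sense brings equivalent atoms together; it was not computed.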